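`C[C:1]#[N+:8][CH2-:6].CCO[C:4](C)=[CH2:5]>>CCO[C@@:4]1(C)[C:1](C)=[N:8][CH2:6][CH2:5]1`

`C[C:1]#[N+:8][CH2-:6].C[C:4](C=O)=[CH2:5]>>C[C:1]1=[N:8][CH2:6][CH2:5][C@:4]1(C)C=O`

Taken from left to right as drawn, the one reaction is a 1,3-dipolar cycloaddition of a nitrile ylide to an alkene and so is the other.

The ethoxy member and the formyl member have the same nitrile ylide on the left-hand side: C1 carries a methyl group and is triple-bonded to N8, which bears the positive charge, and N8 is joined to the methylene carbon C6, which bears the negative charge. The second molecule on the left-hand side of each is an alkene in which the terminal methylene carbon C5 is double-bonded to C4, and C4 carries a methyl group. The right-hand side of each is one molecule with a five-membered ring and no formal charges. The ring runs through C1, N8, C6, C5 and C4, and back to C1. Two bonds form in both reactions: C1-C4 and C6-C5. C4-C5 drops to a single bond, and the carbon-nitrogen triple bond is gone, with a carbon-nitrogen double bond in its place. The one changed group stands on C4, an atom whose bonds change: an ethoxy group, attached through its oxygen, in the ethoxy member, and a formyl group, attached through its carbon, in the formyl member. On the left-hand side that group sits on the alkene carbon C4. On the right-hand side it sits on the ring carbon C4, which is bonded to C1 and C5.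

Reaction energies are ranked with their signs, the more negative being the lower, and not ranked at 1.0 kcal/mol or less apart; both reaction energies are defined alike: the difference between the separate, relaxed molecules of the two sides, with the left-hand side subtracted; gas phase and electronic energy are common to the four reaction energies; at neither level is a structure relaxed again: reactants and products stand as optimised at B3LYP-D3(BJ)/def2-SVP.

At B3LYP-D3(BJ)/def2-SVP the ethoxy member shows a reaction energy of -65.2 kcal/mol, the formyl member one of -66.6 kcal/mol; the two differ by 1.4 kcal/mol, with the formyl member the lower.

The reaction energies at B3LYP-D3(BJ)/def2-TZVP are -60.5 kcal/mol (the ethoxy member) and -61.7 kcal/mol (the formyl member): the formyl member is lower in reaction energy by 1.2 kcal/mol.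

The difference, the formyl member's reaction energy less the ethoxy member's, is itself a reaction energy: that of a formal exchange, the formyl member's reaction run forwards and the ethoxy member's run backwards.

From B3LYP-D3(BJ)/def2-SVP to B3LYP-D3(BJ)/def2-TZVP, +4.7 kcal/mol is the shift of the ethoxy member's reaction energy and +4.9 kcal/mol that of the formyl member's; the difference was -1.4 kcal/mol and becomes -1.2 kcal/mol: a change of 0.2 kcal/mol.

For 149 pairs from 176 reactions of the class, by size, reaction energies shift by 4.8 kcal/mol in the median and differences change by 0.5 kcal/mol; eight in ten differences change by no more than 0.9 kcal/mol; of 115 pairs with a lower member at B3LYP-D3(BJ)/def2-SVP, that member is still the lower at B3LYP-D3(BJ)/def2-TZVP in 104, the other one in none, and the call is too close in 11; that count includes this pair.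

If a further pair from the class is to be judged, take the difference as it stands at B3LYP-D3(BJ)/def2-SVP and use that value at B3LYP-D3(BJ)/def2-TZVP: eight pairs out of ten stay within 0.9 kcal/mol; of the 115 ranked pairs the ranking survives in 104; single reaction energies are shifted at least twice as much, 4.8 kcal/mol against 0.5 kcal/mol in the median; what is measured is the change of level, not the error of either level.

Carried over unchanged, this pair's difference would be off by 0.2 kcal/mol, within the 0.9 kcal/mol allowed; and the formyl member keeps the lower reaction energy from B3LYP-D3(BJ)/def2-SVP to B3LYP-D3(BJ)/def2-TZVP.

How often such an estimate holds was counted on some computed cases of the class; for further cases it may hold less often.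

With the geometries unchanged, a better level, ωB97M-V/def2-TZVP, gives reaction energies of -72.4 kcal/mol for the ethoxy member and -73.8 kcal/mol for the formyl member.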